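Could you walk me through this step, and tell me how high its barrier is: `O=[c:4]1[o:8][n:5][c:9](-[c:7]2ccccc2Br)[o:2]1>>O=[C:4]=[O:8].Brc1cccc[c:7]1[N:5]=[C:9]=[O:2]`?

On seeing only these structures, the forecaster thought that the ring would come apart in a single event with no intermediate on the way. The step drawn here, read from left to right, is a loss of carbon dioxide from a dioxazolone to an isocyanate (the Lossen type).

Before we go on, let us read the drawing slowly, atom by atom. The five-membered ring runs from C4 through O8, N5, C9 and O2 and back to C4. C4 also carries a carbonyl oxygen outside the ring. The aryl ring hangs on C9 through C7, and a bromine sits on the ring carbon next to C7. Now compare the two sides of the arrow. Three bonds must break: C7-C9, N5-O8 and C4-O2. One new bond forms, C7-N5, so the aryl carbon ends up on nitrogen. C9-O2 rises to a double bond in the isocyanate, and O8-C4 rises to a double bond in carbon dioxide.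

With that inventory in hand, we can follow the forecaster's reasoning. The forecaster judged the cleavage of N5-O8 to be the key event. It reasoned that an empty orbital developing on nitrogen would pull C7 across. The forecaster expected N5-O8 to be stretched far at the transition state. It expected C7-C9 to be elongated only modestly because the aryl group would be bridging between C9 and N5. The forecaster reasoned that the pi system of the aryl ring would stabilize that bridging position and hold the barrier down. It thought the ortho bromine would raise the barrier slightly because a less electron-rich migrating group should bridge less well. The forecaster judged that the barrier would belong to thermal decompositions that run near or above the boiling point of common solvents. It expected the transition state to stand in the middle of the path.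

Now let us put all of this to the calculation, beginning with the energies. Unless something else is named, an energy here is a free energy (low modes after Grimme, 1 M) at M06-2X/def2-TZVP on geometries from B3LYP-D3(BJ)/def2-SVP in the gas phase, and a barrier is counted from the minimum at the reactant end of the path. In the calculation the step as a whole comes with a reaction energy of -52.1 kcal/mol in free energy (low modes after Grimme, 1 M) between the minima at the two ends of the path at M06-2X/def2-TZVP//B3LYP-D3(BJ)/def2-SVP in the gas phase. For the barrier the calculation gives a barrier in free energy (low modes after Grimme, 1 M) above the minimum at the reactant end of the path at M06-2X/def2-TZVP//B3LYP-D3(BJ)/def2-SVP in the gas phase that comes to 42.1 kcal/mol. The blind forecast of 31.0 kcal/mol for the barrier in free energy (low modes after Grimme, 1 M) above the minimum at the reactant end of the path at M06-2X/def2-TZVP//B3LYP-D3(BJ)/def2-SVP in the gas phase came out 11.1 kcal/mol too low.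

Next, take the bond that joins the aryl ring to the heterocycle. The optimised structures have C7-C9 at 1.47 Å at the reactant end of the path and C7-C9 at 1.53 Å at the transition state. The forecast of 1.75 Å for C7-C9 came out 0.22 Å too long.

The nitrogen-oxygen bond comes next, at the same two points of the path, with N5-O8 at 1.40 Å at the reactant end of the path and N5-O8 at 1.93 Å at the transition state. The forecast of 1.95 Å for N5-O8 came out 0.02 Å too long, which counts as a hit.

Two bonds of the list remain. The carbon-oxygen bond in the ring has C4-O2 at 1.38 Å at the reactant end of the path and C4-O2 at 2.10 Å at the transition state. The new carbon-nitrogen bond has C7-N5 at 2.14 Å and C7-N5 at 1.38 Å at the product end of the path.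

How far has each bond come? Here by bond order is meant the Wiberg bond order in the IAO basis, by charge the IAO charge, at B3LYP-D3(BJ)/def2-SVP. Computed values give N5-O8 with a bond order of 0.36 at the transition state and C4-O2 with a bond order of 0.21. Beside them stand C7-C9 with a bond order of 0.84 and C7-N5 with a bond order of 0.18. The two bonds that end as double bonds show C9-O2 with a bond order of 1.50 and O8-C4 with a bond order of 1.66.

The two ring oxygens are worth a look as well. One has O2 with a charge of -0.29 e at the reactant end of the path and O2 with a charge of -0.46 e at the transition state. The other has O8 with a charge of -0.21 e at the reactant end of the path and O8 with a charge of -0.30 e at the transition state.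

Finally, we can set the bonds on one common scale. N5-O8 stands at 65% of its change in bond order, and C4-O2 stands at 78% of its change in bond order. C7-C9 stands at 19% of its change in bond order, and C7-N5 stands at 15% of its change in bond order. On average the four forming and breaking bonds stand at 44% of their change in bond order. The blind forecast that the transition state would be central holds: the transition state is central.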